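Question: for the ring-forming addition of `[CH2:7]=[CH:2]/C(N)=[O+]/[B-](F)(F)F` to `N#C[c:9]1[cH:3][cH:4]o[cH:6]1`, how high is the barrier, and how does the number depend on the level at which the energy is evaluated?

Answer. Two bonds form: C4-C7 forms and C6-C2 forms. C4 and C6 are the two ring carbons of `N#C[c:9]1[cH:3][cH:4]o[cH:6]1` that flank the ring oxygen, C7 is the methylene end of the alkene in `N/C(=[O+]\[B-](F)(F)F)[CH:2]=[CH2:7]`, and C2 is the alkene carbon that bears the boron-bound amide group. In the same step C7-C2 drops to a single bond, C4-C3 drops to a single bond, C9-C6 drops to a single bond, and C3-C9 rises to a double bond. No bond breaks. C9 keeps its cyano group, and the product `N#C[C:9]1=[CH:3][C@H:4]2O[C@@H:6]1[C@@H:2](/C(N)=[O+]/[B-](F)(F)F)[CH2:7]2` is an oxygen-bridged bicycle. At the saddle point the reacting atoms form a ring of six atoms; its shape is endo, with the amide carbonyl group s-cis to the C7-C2 double bond and with boron anti.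

The saddle point and the minima on both sides were optimised at B3LYP-D3(BJ)/def2-SVP, and every other level enters as a single point on those structures. What does the climb cost at the geometry's own level? What does each other level give, and what does the dispersion term contribute?

On the convention: energies are given in electronic energy at B3LYP-D3(BJ)/def2-SVP in the gas phase, unless something else is named, and a barrier is counted from the separated molecules. The geometry's own level yields a barrier of 11.6 kcal/mol in electronic energy above the separated molecules at B3LYP-D3(BJ)/def2-SVP in the gas phase. The step ends with a -9.2 kcal/mol reaction energy in electronic energy between the separate, relaxed molecules of the two sides at B3LYP-D3(BJ)/def2-SVP in the gas phase.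

With the dispersion term left out, the calculation finds a barrier of 22.8 kcal/mol in electronic energy above the separated molecules at B3LYP/def2-SVP//B3LYP-D3(BJ)/def2-SVP in the gas phase. For that term itself, at B3LYP-D3(BJ)/def2-SVP, in electronic energy, the D3(BJ) dispersion term lowers the barrier, counted from the separated molecules, by 11.3 kcal/mol. The reaction energy is then a 0.4 kcal/mol reaction energy in electronic energy between the separate, relaxed molecules of the two sides at B3LYP/def2-SVP//B3LYP-D3(BJ)/def2-SVP in the gas phase.

Next comes the other basis set with the dispersion term in place, which has a barrier of 10.8 kcal/mol in electronic energy above the separated molecules at B3LYP-D3(BJ)/6-31G(d)//B3LYP-D3(BJ)/def2-SVP in the gas phase. Set against B3LYP-D3(BJ)/def2-SVP, B3LYP-D3(BJ)/6-31G(d)//B3LYP-D3(BJ)/def2-SVP moves the barrier, counted from the separated molecules, by 0.8 kcal/mol, which counts as about the same, both in electronic energy in the gas phase.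

The next two levels share a functional. One of them returns a barrier of 13.5 kcal/mol in electronic energy above the separated molecules at M06-2X/6-31G(d)//B3LYP-D3(BJ)/def2-SVP in the gas phase. Set against B3LYP-D3(BJ)/def2-SVP, M06-2X/6-31G(d)//B3LYP-D3(BJ)/def2-SVP raises the barrier, counted from the separated molecules, by 2.0 kcal/mol, both in electronic energy in the gas phase. Its partner produces a barrier of 15.3 kcal/mol in electronic energy above the separated molecules at M06-2X/6-311+G(d,p)//B3LYP-D3(BJ)/def2-SVP in the gas phase. Set against B3LYP-D3(BJ)/def2-SVP, M06-2X/6-311+G(d,p)//B3LYP-D3(BJ)/def2-SVP raises the barrier, counted from the separated molecules, by 3.7 kcal/mol, both in electronic energy in the gas phase.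

The remaining level comes out with a barrier of 18.0 kcal/mol in electronic energy above the separated molecules at ωB97M-V/def2-TZVP//B3LYP-D3(BJ)/def2-SVP in the gas phase. Set against B3LYP-D3(BJ)/def2-SVP, ωB97M-V/def2-TZVP//B3LYP-D3(BJ)/def2-SVP raises the barrier, counted from the separated molecules, by 6.5 kcal/mol, both in electronic energy in the gas phase.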